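In `C[C:9]#[N+:10][CH-:6]/[CH:4]=[C:8](/Cl)[CH3:7]>>C/[CH:9]=[N:10]/[CH:6]=[CH:4]\[C:8](Cl)=[CH2:7]`, C9 carries a methyl group and a triple bond to N10, and C8, the outer carbon of the vinyl group, carries a chlorine atom and the methyl carbon C7, which holds H7. The step drawn here, read from left to right, is a [1,6] shift of hydrogen from a methyl group, cis to the dipole on the far carbon of the vinyl group, to the nitrile carbon of a C-vinyl nitrile ylide, giving a 2-azatriene. N10 bears the positive formal charge, and C6, the carbon next to it, bears the negative one and a single hydrogen. C6 is bonded to C4, and C4 is doubly bonded to C8. H7-C7 breaks and H7-C9 forms in the same step. C7-C8 rises to a double bond, C8-C4 drops to a single bond and C4-C6 rises to a double bond. The product carries no formal charges: C9 now bears the former H7 beside its methyl group and is doubly bonded to N10, and C7 is a methylene end on C8. Electronic energies in the gas phase, barriers from the reactant at its lowest located minimum; both levels on geometries from B3LYP-D3(BJ)/def2-SVP. From B3LYP-D3(BJ)/def2-SVP to B3LYP-D3(BJ)/def2-TZVP this step's barrier goes from 12.8 kcal/mol to 14.0 kcal/mol: by +1.2 kcal/mol. In its class 166 steps are computed alike, median move +1.4 kcal/mol; the middle eight tenths reach from +1.1 kcal/mol to +1.7 kcal/mol: this step lies inside that span. For a next step computed alike, put the B3LYP-D3(BJ)/def2-TZVP barrier at the B3LYP-D3(BJ)/def2-SVP barrier plus the class's median, allowance 0.3 kcal/mol: no fewer than eight of ten counted steps lay within the allowance. With no median added, this step's two barriers, 12.8 kcal/mol and 14.0 kcal/mol, are 1.2 kcal/mol apart; the median puts the sum at 14.2 kcal/mol, a distance of 0.2 kcal/mol: within the allowance. This step belongs to the 166 steps counted.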